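Take the bonds that have to be made and broken in this reaction: `C[Si](C)(C)O[c:5]1nc[cH:8][n:9][n:4]1.Br[C:3]#[CH:2]>>C[Si](C)(C)O[c:5]1nc[cH:8][cH:2][c:3]1Br.[N:9]#[N:4]`. C5-C3 and C8-C2 form, C5-N4 and N9-C8 break. Look at the ring of `C[Si](C)(C)O[c:5]1nc[cH:8][n:9][n:4]1`: it has six atoms, three of them nitrogen, and N4 and N9 are neighbours. You meet that pair again as `N#N`. C5 carries the oxygen of the trimethylsilyloxy group, and the bromine of `[CH:2]#[C:3]Br` stands on C3. In `C[Si](C)(C)Oc1ncccc1Br` these two carbons are joined, so the oxygen and the bromine end up on adjacent ring atoms.

As drawn, from left to right, this step is a Diels-Alder reaction of a triazine or pyridazine with an alkyne in which dinitrogen leaves in the same kinetic step. From the saddle point the path followed at this level leads down to the aromatic ring and dinitrogen and passes the bicyclic adduct's geometry without stopping at a minimum.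

Now the questions for today. How high is the barrier of this step? Can one saddle point carry several correct numbers? And from which point do you start counting?

The setting, unless another is named: electronic energy, ωB97M-V/def2-TZVP//B3LYP-D3(BJ)/def2-SVP, the gas phase, with a barrier measured from the separated molecules. Let us start with the bare electronic energy. How high is the saddle point? The calculation arrives at a barrier that comes to 25.2 kcal/mol in electronic energy above the separated molecules at ωB97M-V/def2-TZVP//B3LYP-D3(BJ)/def2-SVP in the gas phase.

Now go through the kinds of energy, one term at a time. Zero-point energy is the energy of vibration that a molecule retains even in its lowest state. With it included, you have a barrier that comes to 25.8 kcal/mol in electronic energy with zero-point energy above the separated molecules at ωB97M-V/def2-TZVP//B3LYP-D3(BJ)/def2-SVP in the gas phase. What comes with enthalpy? You get a barrier that comes to 25.1 kcal/mol in enthalpy above the separated molecules at ωB97M-V/def2-TZVP//B3LYP-D3(BJ)/def2-SVP in the gas phase. Next is free energy, and here you meet a barrier that comes to 37.8 kcal/mol in free energy (harmonic, 1 atm) above the separated molecules at ωB97M-V/def2-TZVP//B3LYP-D3(BJ)/def2-SVP in the gas phase. What happens when the low modes are treated after Grimme? That treatment yields a barrier that comes to 38.2 kcal/mol in free energy (low modes after Grimme, 1 atm) above the separated molecules at ωB97M-V/def2-TZVP//B3LYP-D3(BJ)/def2-SVP in the gas phase. And the standard state? Change it, and the harmonic treatment gives a barrier that comes to 36.0 kcal/mol in free energy (harmonic, 1 M) above the separated molecules at ωB97M-V/def2-TZVP//B3LYP-D3(BJ)/def2-SVP in the gas phase. The treatment after Grimme, at that same standard state, comes out as a barrier that comes to 36.3 kcal/mol in free energy (low modes after Grimme, 1 M) above the separated molecules at ωB97M-V/def2-TZVP//B3LYP-D3(BJ)/def2-SVP in the gas phase.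

Now the zero itself. From where do you count? With two partners you have two starting points: the separated molecules, the zero used up to now, and the complex that they form. Take the complex as the zero and you find a barrier that comes to 30.0 kcal/mol in electronic energy above the complex of the two partners at ωB97M-V/def2-TZVP//B3LYP-D3(BJ)/def2-SVP in the gas phase. In free energy, the same zero gives a barrier that comes to 33.4 kcal/mol in free energy (harmonic, 1 M) above the complex of the two partners at ωB97M-V/def2-TZVP//B3LYP-D3(BJ)/def2-SVP in the gas phase. How far apart do the two zeros lie? Counted from the complex of the two partners the barrier in electronic energy at B3LYP-D3(BJ)/def2-SVP in the gas phase is 6.6 kcal/mol higher than counted from the separated molecules. One caution: in a basis of this size each partner borrows the other's basis functions once the two are close, which lowers the complex and the transition state by a few kcal/mol against the separated molecules (basis-set superposition).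

Where does the step lead? The step shows a -100.7 kcal/mol reaction energy in electronic energy between the minima at the two ends of the path at B3LYP-D3(BJ)/def2-SVP in the gas phase. The path ends with a -103.0 kcal/mol reaction energy in electronic energy between the minima at the two ends of the path at ωB97M-V/def2-TZVP//B3LYP-D3(BJ)/def2-SVP in the gas phase.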